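What could the forecaster see, and what not? It had the structures of both molecules, the bonds that change, the level and the medium, and it saw no number of the calculation.

The drawings are plain enough. One molecule carries a vinyl group on a nitrogen-nitrogen double bond. The other has a methylene carbon between two amine nitrogens, and one of these nitrogens bears a methyl group. Partner A is `C[NH:3][CH2:8][NH2:9]`, which bears N3, H9, C8 and N9, and partner B is `[H]/[N:1]=[N:7]\C=C`, which bears N1 and N7. N9-H9 breaks and H9-N1 forms, while C8-N3 breaks and N3-N7 forms. C8-N9 rises to a double bond and N7-N1 drops to a single bond. Six atoms, N3, C8, N9, H9, N1 and N7, make up the ring at the transition state.

What would a reader of these structures expect? The forecaster reasoned that the step trades a strong carbon-nitrogen sigma bond and the nitrogen-nitrogen pi bond for a weak nitrogen-nitrogen single bond and a carbon-nitrogen pi bond. It expected an endothermic step and a late transition state with product-like geometry. The hydrogen should already stand close to N1, and the new N3-N7 bond should be fairly short. The forecaster reasoned that the main cost would lie in cleaving two bonds in a cyclic array with a weak new bond as payoff. From this the forecaster inferred a figure for the barrier and a length for each forming bond.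

How high is the climb? What follows is electronic energy at M06-2X/def2-TZVP on geometries from B3LYP-D3(BJ)/def2-SVP in the gas phase wherever nothing else is named, with each barrier counted from the separated molecules. A first value is a barrier of 42.0 kcal/mol in electronic energy above the separated molecules at B3LYP-D3(BJ)/def2-SVP in the gas phase. Next comes a barrier of 51.5 kcal/mol in electronic energy above the separated molecules at M06-2X/def2-TZVP//B3LYP-D3(BJ)/def2-SVP in the gas phase. The blind forecast of 40.0 kcal/mol for the barrier in electronic energy above the separated molecules at M06-2X/def2-TZVP//B3LYP-D3(BJ)/def2-SVP in the gas phase lies 11.5 kcal/mol under the calculated value. The step closes with a reaction energy in electronic energy between the separate, relaxed molecules of the two sides at M06-2X/def2-TZVP//B3LYP-D3(BJ)/def2-SVP in the gas phase that comes to 13.3 kcal/mol.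

What does the climb ask of each partner? The electronic distortion energy of partner B at B3LYP-D3(BJ)/def2-SVP in the gas phase, 17.8 kcal/mol, is smaller than that of partner A, 58.5 kcal/mol. Between them the calculation places an electronic interaction energy of -34.4 kcal/mol between the two distorted partners at the transition state at B3LYP-D3(BJ)/def2-SVP in the gas phase.

How long are the forming bonds at the saddle point? The optimised structure has H9-N1 at 1.19 Å at the transition state. The forecast of 1.27 Å for H9-N1 is 0.08 Å longer than the calculated value and counts as a hit. The other forming bond comes out as N3-N7 at 1.78 Å. The forecast of 1.78 Å for N3-N7 is exactly the calculated value and counts as a hit.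

And the bonds that break? The starting geometry has N9-H9 at 1.02 Å at the reactant end of the path and C8-N3 at 1.47 Å. The saddle point has N9-H9 at 1.43 Å at the transition state and C8-N3 at 1.70 Å.

Which atoms move in the mode that crosses the barrier? The saddle point has a single imaginary frequency of 968i cm-1. Of the stretching of the four forming and breaking bonds in the imaginary mode, N9-H9 makes up 57%, and of the stretching of the four forming and breaking bonds in the imaginary mode, H9-N1 makes up 38%.

By bond order is meant the Wiberg bond order in the IAO basis, by charge the IAO charge, at B3LYP-D3(BJ)/def2-SVP. Which way does charge run between the partners? Partner A has given up 0.20 e of charge at the transition state, and partner B has taken up 0.20 e of charge at the transition state. The frontier orbitals offer this comparison: the gap from the HOMO of partner B to the LUMO of partner A at B3LYP-D3(BJ)/def2-SVP, 8.0 eV, is larger than the gap from the HOMO of partner A to the LUMO of partner B at B3LYP-D3(BJ)/def2-SVP, 4.0 eV.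

What remains is the look of the transition state. How far has each bond come? H9-N1 has made 65% of its change in bond order at the transition state, and N9-H9 has made 65% of its change in bond order. N3-N7 has made 60% of its change in bond order, and C8-N3 has made 33% of its change in bond order. On average the four forming and breaking bonds stand at 56% of their change in bond order. The blind forecast that the transition state would be late does not hold: this is a central transition state.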